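`C/[CH:1]=[CH:13]/[CH2:9][O:4][c:2]1[cH:11][cH:7][c:8](F)[cH:5][cH:3]1`

On the benzene ring of this ether, O4 sits on C2 and the fluorine on C8, opposite each other across the ring, while C11 and C3 are the two ring carbons next to C2, each bearing a hydrogen. On the other side of O4 stands a four-carbon chain: C9 is a methylene group bonded to O4, C13 and C1 share a double bond, drawn trans, and C1 carries the methyl group. The reaction as drawn is `C/[CH:1]=[CH:13]/[CH2:9][O:4][c:2]1[cH:11][cH:7][c:8](F)[cH:5][cH:3]1>>C[C@H:1]([CH:13]=[CH2:9])[C@H:11]1[C:2](=[O:4])[CH:3]=[CH:5][C:8](F)=[CH:7]1`.

Walking from the ring into the chain gives the run of atoms C11, C2, O4, C9, C13, C1. The two ends of that run are the atoms that become bonded: C11-C1 forms and O4-C9 breaks in the same step, so the chain is released from oxygen at C9 and is attached to the ring through C1. C2-O4 rises to a double bond, which makes C2 a ketone carbon. C9-C13 rises to a double bond and C13-C1 drops to a single bond, so C9 ends as a terminal methylene group and C1 carries the methyl group, the vinyl group and C11. In the ring, C11-C2, C11-C7 and C2-C3 drop to single bonds, while C7-C8 and C5-C3 rise to double bonds. C11 keeps its hydrogen, so it stands in the product as a ring carbon with four single bonds, next to C2. The product is a six-membered ring ketone with two carbon-carbon double bonds, one of them bearing the fluorine, and C1 and C11 are stereocentres as drawn. At the saddle point, C1, C13, C9, O4, C2 and C11 form a ring of six atoms with a chair shape, and C11-C7, C2-C3, C7-C8 and C5-C3 change outside it.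

No structure was relaxed in a solvent: each number there rests on single points at the gas-phase geometries and is set against the gas phase; energies are electronic, at B3LYP-D3(BJ)/def2-SVP, the barrier counted from the minimum at the reactant end of the path; 0.5 kcal/mol or less counts as about the same. The calculation finds a barrier of 33.8 kcal/mol in the gas phase for this step. In acetonitrile the conductor-like model lowers the barrier by 2.1 kcal/mol and SMD lowers it by 1.2 kcal/mol. O4 is an ether oxygen in `C/[CH:1]=[CH:13]/[CH2:9][O:4][c:2]1[cH:11][cH:7][c:8](F)[cH:5][cH:3]1` and a carbonyl oxygen in `[CH2:9]=[CH:13][C@@H:1](C)[C@@H:11]1[CH:7]=[C:8](F)[CH:5]=[CH:3][C:2]1=[O:4]`. In toluene the conductor-like model lowers the barrier by 1.1 kcal/mol and SMD lowers it by 0.3 kcal/mol: the second counts as about the same as in the gas phase. In the conductor-like model the barrier comes out 1.0 kcal/mol lower in acetonitrile than in toluene. C8 keeps its fluorine on both sides of the arrow. The charges are IAO charges. The labelled atoms are C1, C13 and C9 of the chain, O4, and the ring carbons C2, C11, C7, C8, C5 and C3, and the bonds that change at them are C11-C1, O4-C9, C2-O4, C9-C13, C13-C1, C11-C2, C11-C7, C2-C3, C7-C8 and C5-C3. The labelled atoms bear 0.27 e more charge, whatever its sign, at the transition state than at the reactant end of the path. Take 100 steps computed alike whose labelled atoms bear over 0.10 e more charge, signs aside, at the transition state: acetonitrile in the conductor-like model lowers the barrier in 64 of them, leaves it about the same in 20 and raises it in 16; this step is among the 64 with the lower barrier; in SMD acetonitrile lowers this step's barrier.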